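The question is which bonds change between the labelled atoms in `CS[C:2](=[S:5])[O:8][c:4]1cccc(-c2ccc(Br)cc2)c1>>CS[C:2]([S:5][c:4]1cccc(-c2ccc(Br)cc2)c1)=[O:8]`, and what barrier this step carries. In the reactant, C4 is a carbon of a benzene ring and bears O8; the two ring carbons next to it each carry a hydrogen, and the position meta to C4 carries a second benzene ring, which has a bromine para to the bond between the two rings. O8 links the first ring to C2, the carbon of a thiocarbonyl group, whose double bond runs to S5. C2 carries a methylsulfanyl group as its third substituent, and S5 has no neighbour other than C2. As drawn, from left to right, this step is a 1,3 shift of an aryl group from oxygen to sulfur in O-aryl thiono compounds. The aryl group in that description is the ring that holds C4, and it is attached at C4 alone. Along the chain, C4 is bonded to O8, O8 to C2 and C2 to S5, so the atom that leaves C4 and the atom that arrives there are both bonded to C2. At C4, C4-S5 forms and C4-O8 breaks. In the same step, C2-S5 drops to a single bond and O8-C2 rises to a double bond. The product has a carbonyl group at C2, with O8 as its oxygen, and a new link from S5 to the ring: C4 now bears sulfur, and S5 bridges C2 and C4. One level throughout, B3LYP-D3(BJ)/def2-SVP, geometries and harmonic frequencies included; 298.15 K, an ideal gas at 1 atm; in this class one molecule passes through the saddle point; each barrier is taken from the reactant at its lowest located minimum. The Gibbs free energy of activation is the electronic barrier plus the changes in zero-point energy and thermal enthalpy, plus the entropy term, which is minus the temperature times the change in entropy. This step's barrier goes from 40.6 kcal/mol in electronic energy to 39.4 kcal/mol in free energy: by -1.2 kcal/mol. Four in five corrections among 253 counted steps of this class fall between -1.8 kcal/mol and -0.4 kcal/mol; the median is -1.1 kcal/mol; the step told here lies inside that range. With 1.1 kcal/mol taken off, the electronic barrier met the barrier in free energy within 0.7 kcal/mol in at least four of five counted steps; the same serves for a further step of the class. The rule's answer for this step is 39.5 kcal/mol, the calculated barrier 39.4 kcal/mol; they part by 0.1 kcal/mol: inside the margin.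

How often such an estimate holds was counted on some computed cases of the class; for further cases it may hold less often.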